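The forecaster thought at once of a five-membered ring that would have to give up its stabilised state. What it had before it was `O[c:1]1[cH:6]o[c:7](O)[c:5]1O`, a ring of four carbons and one oxygen that carries hydroxyl groups on C1, C5 and C7 and a hydrogen on C6, and the bicyclic `O[C:1]1=[C:5](O)[C@@:7]2(O)O[C@@H:6]12`. In the drawn structures C7 and C6 are the two carbons next to the ring oxygen. The bond C7-C6 forms across that oxygen, so the ring becomes a three-membered ring fused to a four-membered ring. In the drawing C7-C5 drops to a single bond. C5-C1 rises to a double bond, and C1-C6 drops to a single bond. Nothing is marked as breaking.

The forecaster reasoned that the whole cost would lie in leaving the stabilised ring and in building two small rings on a shared edge. The product was therefore expected to lie high above the reactant. The forecaster argued that the transition state of a step so costly should look like the product, and that the barrier should stand only slightly above the reaction energy. The forecaster judged that the three hydroxyl groups would take something off the price of leaving the ring. It reasoned further that a product-like saddle point should have C7 and C6 already drawn close to each other, and it expected their distance to lie nearer the final bond length than the starting separation.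

Now to the computed path, geometry before energy. The reacting atoms C6 and C7 form a ring of three atoms with the bridging oxygen at the saddle point, and the vibration that carries the molecule over it has a single imaginary frequency of 464i cm-1. For the new bond, the optimised structure has a C7-C6 distance of 1.91 Å at the transition state, against a C7-C6 distance of 1.45 Å at the product end of the path. On that length, the blind forecast of 1.90 Å for C7-C6 at the transition state was 0.01 Å too short, which counts as a hit.

How far the bonding has come is a separate question from the distance, and it needs a convention: bond orders are Wiberg bond orders in the IAO basis and charges are IAO charges, at B3LYP-D3(BJ)/def2-SVP. By that count the saddle point shows C7-C6 with a bond order of 0.43 at the transition state. The carbon frame around it has C7-C5 with a bond order of 0.98, C5-C1 with a bond order of 1.61 and C1-C6 with a bond order of 1.00. As for the course of these changes, along the path the bonds change in one stage. The two carbons that join also differ in charge. One starts as C7 with a charge of 0.33 e at the reactant end of the path and becomes C7 with a charge of 0.51 e at the transition state. Its partner goes from C6 with a charge of -0.10 e at the reactant end of the path to C6 with a charge of -0.27 e at the transition state. Measured against the finished bond, C7-C6 has covered 38% of the way to its product bond order. Where the saddle point lies along the path: the blind forecast that the transition state would be late does not hold: the transition state is early.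

That leaves the energies, and a word on how they are counted: unless something else is named, an energy here is an electronic energy at ωB97M-V/def2-TZVP on geometries from B3LYP-D3(BJ)/def2-SVP in the gas phase, and a barrier is counted from the minimum at the reactant end of the path. Between the two ends, the calculation finds a reaction energy in electronic energy between the minima at the two ends of the path at ωB97M-V/def2-TZVP//B3LYP-D3(BJ)/def2-SVP in the gas phase that comes to 53.4 kcal/mol. The climb to the saddle point comes out as a barrier in electronic energy above the minimum at the reactant end of the path at ωB97M-V/def2-TZVP//B3LYP-D3(BJ)/def2-SVP in the gas phase that comes to 77.6 kcal/mol. The blind forecast of 62.0 kcal/mol for the barrier in electronic energy above the minimum at the reactant end of the path at ωB97M-V/def2-TZVP//B3LYP-D3(BJ)/def2-SVP in the gas phase was 15.6 kcal/mol too low.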